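Two structures and an arrow, and I begin there: `CCN(S(c1cc(C(F)(F)F)cc(C(F)(F)F)c1)(=O)=O)[c:7]1cc2cn[nH]c2[cH:4][cH:5]1.[CH3:2]>>c1(C(F)(F)F)cc(cc(c1)S(N([C:7]1C=c2cn[nH]c2=[CH:4][C@@H:5]1[CH3:2])CC)(=O)=O)C(F)(F)F`. The forecaster thought at once of a methyl radical attacking a ring carbon. In kind, the step is an attack of a small carbon radical at a carbon of a six-membered aromatic ring.

The forecaster reasoned that C2 would attack C5 and leave C5 tetrahedral. It argued that the new bond should be strong. It expected a clearly exothermic step. The forecaster concluded that the transition state should come early. It pictured a nearly planar methyl radical and a long forming bond.

Next, the height of the barrier. The forecaster reasoned from methyl addition to a plain benzene ring. It thought that several features should lower that barrier a little. The fused pyrazole ring should extend the conjugation and spread the spin into the five-membered ring. The six-membered ring of this bicyclic arene should give up less stabilisation than a benzene ring would. The forecaster reasoned that the lone pair of the nitrogen substituent on C7 could help stabilise the radical, and it thought the sulfonyl group should reduce that donation. It judged the methyl radical mildly nucleophilic, and it reasoned that an electron-poor ring should offset part of that loss. It also argued that the large substrate should attract the methyl radical at the saddle point, and it expected this to lower the barrier a bit further. The forecaster concluded with one figure for the barrier and one distance for C5-C2.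

I commit to those two items and turn to the calculation. For all that comes now, barriers count from the separated molecules, in gas-phase electronic energy. Geometries and energies rest on a neural network potential, OrbMol v2.

I take the whole step before its height, and it comes with a -18.5 kcal/mol reaction energy, between the isolated, relaxed molecules of both sides. For the height itself the computation gives a barrier of 11.3 kcal/mol. The blind guess of 6.0 kcal/mol for the barrier was 5.3 kcal/mol too low. The barrier is that of one initial conformer.

Now the geometry. In the ring, C5 is bonded to C7 and C4. Those two ring bonds come next. I read C7-C5 measuring 1.41 Å at the path's start, then C7-C5 measuring 1.44 Å in the transition state, then C7-C5 measuring 1.52 Å at the end of the path. Beside it I read C5-C4 measuring 1.37 Å at the path's reactant end, then C5-C4 measuring 1.40 Å in the transition structure, then C5-C4 measuring 1.50 Å at the path's end.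

That leaves the new bond. The product has C5-C2 of length 1.54 Å in the path's last minimum. The saddle point has C5-C2 of length 2.19 Å at the saddle point. The guess of 2.31 Å for C5-C2 turned out 0.12 Å too long. The potential mimics ωB97M-V in def2-TZVPD. The energy of the separated reactants was raised by four tenths of a kcal/mol, to match DFT on like steps.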